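`Fc1cc(c(cc1)-c1c2[c:2]([c:9](-[c:6]3[cH:4]ccc[c:3]3[Cl:1])[n+:5]([O-:7])cc2)[n:10]cc1)F`

Rings first, as they carry your question of what turns here and at what price: a fused pair of aromatic rings, each holding a nitrogen, with N5 in the ring that contains C9, N10 in its partner, and C2 as the fusion atom between N10 and C9. A fluorinated phenyl ring hangs from the far edge of the partner ring, and a further phenyl ring is attached through its atom C6 by a single bond to C9. Here is the molecule: `Fc1cc(c(cc1)-c1c2[c:2]([c:9](-[c:6]3[cH:4]ccc[c:3]3[Cl:1])[n+:5]([O-:7])cc2)[n:10]cc1)F`. We leave the fluorinated ring aside and watch the bond C9-C6. The motion is a rotation about the bond linking two aromatic rings, through the plane. Now take the edges in turn. Around C9-C6, C2 belongs to a fused ring, N5 bears an N-oxide oxygen, C4 bears a hydrogen and C3 bears a chlorine. Both energies and geometries were produced by OrbMol v2 (a neural network potential). With that tool in hand, we can put to the structure what the drawing leaves open. Which edge of the fused rings slides past which edge of the phenyl ring? How far do the ring planes come together on the way through? How near does O7 get to H4, and what happens on the opposite edge? Does the bond C9-C6 itself stretch, and does the phenyl ring lean? How much energy does the crossing demand, and do the end forms differ?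

Take the route first. At the saddle point N5 faces C4 and C2 faces C3. Now the shape at the three points. The angle between the two ring planes reads 13° in the transition structure, against about 70° in the form it leaves and about 75° in the form it reaches. The torsion angle N5-C9-C6-C3 is 172° at the saddle. Then the edges. At the saddle point, where N5 meets C4, O7···H4 is down to 1.90 Å. On the edge where C2 faces C3, the closest contact at the transition state is N10···Cl1 at 2.74 Å. Now the bond and its ring. At the transition state C9-C6 reads 1.51 Å; it is 1.48 Å in the form it leaves and 1.48 Å in the form it reaches. The angle C9-C6-C4 reads 115° at the saddle, against 120° in the form it leaves and 120° in the form it reaches. The phenyl ring can also swing the other way round. The passage with N5 facing C3 was not computed. Now the energies. The zero is the starting minimum, with gas-phase electronic energy. The crossing runs over a saddle point 30.8 kcal/mol above the start. The path was traced from a single starting conformer. Compare the end forms. End minus start is 0.2 kcal/mol, too little to call one the lower. A last word on where these energies come from. The potential imitates ωB97M-V/def2-TZVPD.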